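We start with what sits around the reacting atoms, and here is the step on the board: `C[C:2](C)([C:7](=[O:8])[O-:1])[C:9](C1CCC1)=[O:4]>>C[C:2](C)=[C:9](C1CCC1)[O-:4].[C:7](=[O:8])=[O:1]`. C2 carries two methyl groups and stands between two carbons that each bear oxygen. On one side of it is the carboxylate carbon C7, with O1 drawn with the negative charge and O8 drawn double. On the other side is the ketone carbon C9, which carries O4 and the cyclobutyl group. Reading across to the right, C7-C2 breaks, C2-C9 rises to a double bond, C9-O4 drops to a single bond and O1-C7 rises to a double bond. C7 leaves with O1 and O8 as `O=C=O`, and the negative charge is now drawn on O4 in `CC(C)=C([O-])C1CCC1`.

As drawn, from left to right, this step is a loss of carbon dioxide from a beta-keto carboxylate.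

Let us think through what one might expect from these drawings alone. The forecaster reasoned that the ketone would take up the electron pair left on C2. The forecaster thought that breaking C7-C2 would bring relief at the quaternary carbon C2. It also reasoned that the two methyl groups would help the developing enolate carbon. It expected the cyclobutyl group to favour the fragmentation slightly. The forecaster assumed that the polar medium would neither help nor hinder strongly. The forecaster concluded that the barrier should lie near the low end for a step of this class.

The far end of the step would call for a second judgement. The forecaster reasoned that very stable carbon dioxide and a delocalized enolate would favour the products. It assumed that the well-solvated carboxylate would work against them. The forecaster concluded that the step should be mildly downhill as an electronic energy.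

Before we write any energy on the board, unless something else is named, an energy here is an electronic energy at ωB97M-V/def2-TZVP on geometries from B3LYP-D3(BJ)/ma-def2-SVP (with p functions on hydrogen) in a conductor-like polarizable continuum model of water and a barrier is counted from the reactant at its lowest located minimum; the geometries were optimised in that medium too. For the climb from `CC(C)(C(=O)[O-])C(=O)C1CCC1` to the saddle point, the calculation gives a barrier that comes to 29.0 kcal/mol in electronic energy above the reactant at its lowest located minimum at ωB97M-V/def2-TZVP//B3LYP-D3(BJ)/ma-def2-SVP (with p functions on hydrogen) in a conductor-like polarizable continuum model of water. The blind forecast of 21.0 kcal/mol for the barrier in electronic energy above the reactant at its lowest located minimum at ωB97M-V/def2-TZVP//B3LYP-D3(BJ)/ma-def2-SVP (with p functions on hydrogen) in a conductor-like polarizable continuum model of water proved 8.0 kcal/mol too low.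

Next we keep the geometries and change the level. The barrier in electronic energy above the reactant at its lowest located minimum in a conductor-like polarizable continuum model of water, always with the saddle point and the minima on both sides as optimised at B3LYP-D3(BJ)/ma-def2-SVP (with p functions on hydrogen), comes to 28.1 kcal/mol at B3LYP-D3(BJ)/ma-def2-SVP (with p functions on hydrogen), 24.0 kcal/mol at B3LYP-D3(BJ)/def2-TZVP, 27.6 kcal/mol at ωB97X-D/def2-TZVP and 29.0 kcal/mol at ωB97M-V/def2-TZVP.

The last thing we vary is the medium. Going from the gas phase to a conductor-like polarizable continuum model of dichloromethane at B3LYP-D3(BJ)/ma-def2-SVP (with p functions on hydrogen), both on the geometries optimised in a conductor-like polarizable continuum model of water, in electronic energy, raises the barrier, counted from the reactant at its lowest located minimum, by 7.3 kcal/mol. In the same comparison, going from the gas phase to a conductor-like polarizable continuum model of acetonitrile at B3LYP-D3(BJ)/ma-def2-SVP (with p functions on hydrogen), both on the geometries optimised in a conductor-like polarizable continuum model of water, in electronic energy, raises the barrier, counted from the reactant at its lowest located minimum, by 8.0 kcal/mol. Likewise, going from the gas phase to a conductor-like polarizable continuum model of water at B3LYP-D3(BJ)/ma-def2-SVP (with p functions on hydrogen), both on the geometries optimised in a conductor-like polarizable continuum model of water, in electronic energy, raises the barrier, counted from the reactant at its lowest located minimum, by 8.2 kcal/mol. At this level, the polar medium hinders the step more than the forecaster assumed.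

Where does the step lead? The path ends with a reaction energy of 28.6 kcal/mol in electronic energy between the minima at the two ends of the path at ωB97M-V/def2-TZVP//B3LYP-D3(BJ)/ma-def2-SVP (with p functions on hydrogen) in a conductor-like polarizable continuum model of water. We also have a reaction energy of 28.0 kcal/mol in electronic energy between the minima at the two ends of the path at B3LYP-D3(BJ)/ma-def2-SVP (with p functions on hydrogen) in a conductor-like polarizable continuum model of water. We then write down a reaction energy of 32.6 kcal/mol in electronic energy between the separate, relaxed molecules of the two sides at ωB97M-V/def2-TZVP//B3LYP-D3(BJ)/ma-def2-SVP (with p functions on hydrogen) in a conductor-like polarizable continuum model of water. The blind forecast of -4.0 kcal/mol for the reaction energy in electronic energy between the separate, relaxed molecules of the two sides at ωB97M-V/def2-TZVP//B3LYP-D3(BJ)/ma-def2-SVP (with p functions on hydrogen) in a conductor-like polarizable continuum model of water proved 36.6 kcal/mol too low.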